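Notes on one ring closure. How much of the new bond exists at the top of the climb?

The step as drawn: `C[C:6]#[N+:8][N-:5]/[C:3](C)=[N:4]/C#N>>C[c:6]1[n:8][n:5][c:3](C)[n:4]1C#N`.

As drawn, from left to right, this step is a ring closure of an N-imidoyl nitrile imine to a 4H-1,2,4-triazole.

Reading the left side along the chain: a methyl group sits on C6, and C6 is triple-bonded to N8. N8 carries the formal plus and is joined to N5, which carries the formal minus. N5 is joined to C3, which bears the second methyl group and is double-bonded to N4. The cyano group sits on N4. The drawn product has a five-membered ring.

Only C6-N4 forms, and no bond breaks as drawn. The chain's bonds have to reorganise as well. Written with localised bonds, the ring has C3-N4 as a single bond, and N5-C3 rises to a double bond. C6-N8 is triple on the left and part of the ring on the right.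

So the open questions: how close are C6 and N4 at the saddle point, how much bond is there, and does charge move between them?

The optimised structure has C6-N4 measuring 2.38 Å at the transition state, against C6-N4 measuring 1.40 Å at the product end of the path.

For the bonding itself, note the convention: the charges are IAO charges and the bond orders are of Wiberg's kind, in the IAO basis, at B3LYP-D3(BJ)/def2-SVP. The new link shows a C6-N4 bond order of 0.18 at the transition state, and C6-N4 stands at 13% of its change in bond order. Its neighbours in the chain show an N5-C3 bond order of 1.32, a C6-N8 bond order of 2.31 and a C3-N4 bond order of 1.46.

Now the two atoms being joined. The calculation has C6 with a charge of 0.14 e at the reactant end of the path and N4 with a charge of -0.37 e. Next to those stand C6 with a charge of 0.21 e at the transition state and N4 with a charge of -0.36 e.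

Where does this point lie between the two ends? The saddle point is early, and the path runs in one stage.

How high is it, then? For everything below, energies are given in electronic energy at ωB97M-V/def2-TZVP//B3LYP-D3(BJ)/def2-SVP in the gas phase and a barrier is counted from the minimum at the reactant end of the path, unless something else is named. The climb comes out as a barrier of 5.0 kcal/mol at ωB97M-V/def2-TZVP//B3LYP-D3(BJ)/def2-SVP in the gas phase, in electronic energy, above the minimum at the reactant end of the path.

What does a continuum medium do to that height? Going from the gas phase to the SMD (solvation model based on density) continuum model of toluene at B3LYP-D3(BJ)/def2-SVP, in electronic energy, raises the barrier, counted from the minimum at the reactant end of the path, by 1.2 kcal/mol. For the second medium, going from the gas phase to the SMD (solvation model based on density) continuum model of acetonitrile at B3LYP-D3(BJ)/def2-SVP, in electronic energy, raises the barrier, counted from the minimum at the reactant end of the path, by 2.1 kcal/mol.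

Where does the step end? The closed ring lies at a reaction energy of -43.3 kcal/mol at ωB97M-V/def2-TZVP//B3LYP-D3(BJ)/def2-SVP in the gas phase, in electronic energy, between the minima at the two ends of the path.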